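The step as drawn is `[cH:7]1[cH:2][n:10][n:6][cH:8][n:4]1.CCS[CH:1]=[CH2:3]>>CCS[C@@H:1]1[C@@H:8]2[N:6]=[N:10][C@@H:2]([CH:7]=[N:4]2)[CH2:3]1`. On the alkene, C1 carries the sulfur atom with its ethyl group, and C3 is a bare methylene end. The other partner is a six-membered ring with three nitrogen atoms and three carbon atoms. In that ring C8 stands between the two nitrogen atoms N4 and N6, whereas C2 has one nitrogen neighbour, N10, and one carbon neighbour, C7. Each of C2 and C8 carries one hydrogen and no other group. As drawn, from left to right, this step is a Diels-Alder reaction of an azine with an alkene or allene. Two bonds form, C2-C3 and C8-C1, and they join the alkene across the ring. In the same step C3-C1 drops to a single bond. N10-N6 rises to a double bond. C7-N4 rises to a double bond. The product has a bridged bicyclic skeleton in which C1 and C3 span the old ring from C8 to C2, with the sulfur group still on C1. How high is the barrier of this step? From which starting point is it counted, and what does it come to when the same geometries are taken to other levels? Where does the step end in energy? What follows is electronic energy at ωB97M-V/def2-TZVP on geometries from B3LYP-D3(BJ)/def2-SVP in the gas phase, with each barrier counted from the separated molecules, wherever nothing else is named. The saddle point carries a 22.7 kcal/mol barrier above the separated molecules, in electronic energy at ωB97M-V/def2-TZVP//B3LYP-D3(BJ)/def2-SVP in the gas phase. The complex at the reactant end of the path is a starting point of its own. The same saddle point also carries a 28.0 kcal/mol barrier above the complex of the two partners, in electronic energy at ωB97M-V/def2-TZVP//B3LYP-D3(BJ)/def2-SVP in the gas phase. How far apart the two zeros lie can also be stated at the level of the geometries. Counted from the complex of the two partners the barrier in electronic energy at B3LYP-D3(BJ)/def2-SVP in the gas phase is 7.7 kcal/mol higher than counted from the separated molecules. One caution: in a basis of this size each partner borrows the other's basis functions once the two are close, which lowers the complex and the transition state by a few kcal/mol against the separated molecules (basis-set superposition). The next variable is the level of theory, with the geometries held fixed. The barrier in electronic energy above the separated molecules in the gas phase, always with the saddle point and the minima on both sides as optimised at B3LYP-D3(BJ)/def2-SVP, comes to 17.8 kcal/mol at B3LYP-D3(BJ)/def2-SVP, 19.6 kcal/mol at M06-2X/6-311+G(d,p), 22.3 kcal/mol at M06-2X/def2-TZVP, 22.7 kcal/mol at ωB97X-D/6-311+G(d,p) and 22.7 kcal/mol at ωB97M-V/def2-TZVP. Each of these rescorings stands against the geometry's own level as a shift of its own. Going from B3LYP-D3(BJ)/def2-SVP to M06-2X/6-311+G(d,p)//B3LYP-D3(BJ)/def2-SVP, in electronic energy in the gas phase, raises the barrier, counted from the separated molecules, by 1.8 kcal/mol. In the same comparison, going from B3LYP-D3(BJ)/def2-SVP to M06-2X/def2-TZVP//B3LYP-D3(BJ)/def2-SVP, in electronic energy in the gas phase, raises the barrier, counted from the separated molecules, by 4.5 kcal/mol. Finally, going from B3LYP-D3(BJ)/def2-SVP to ωB97X-D/6-311+G(d,p)//B3LYP-D3(BJ)/def2-SVP, in electronic energy in the gas phase, raises the barrier, counted from the separated molecules, by 4.9 kcal/mol. What remains is where the step leads. The step has a -10.8 kcal/mol reaction energy between the minima at the two ends of the path, in electronic energy at ωB97M-V/def2-TZVP//B3LYP-D3(BJ)/def2-SVP in the gas phase. The same two minima show a -5.9 kcal/mol reaction energy between the minima at the two ends of the path, in electronic energy at B3LYP-D3(BJ)/def2-SVP in the gas phase.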